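Bonds to make and break, by label, in `C[CH:6]([CH:3]=O)[C:9](N)=[O:2]>>C/[CH:6]=[C:9](\N)[O:2][CH:3]=O`: C3-O2 and C6-C3. A class here gathers steps in which the same bonds change; in this step a carbon-oxygen bond forms, a carbon-carbon bond breaks, a carbon-carbon single bond becomes a double bond and a carbon-oxygen double bond becomes a single bond; its fellow members are steps that start from one molecule, from two public data sets, recomputed here. The class takes in which changing bonds share an atom and leaves out all else in a structure; in size the members go up to 10 non-hydrogen atoms.

The reactant is a small open chain, a primary amide and an aldehyde joined through one carbon. That carbon, C6, bears a methyl group and one hydrogen, and it is bonded to C3, the aldehyde carbon, and to C9, the amide carbon, which makes it bonded to three carbons in all. C3 bears one hydrogen and its doubly bonded oxygen. C9 bears the amino group and is doubly bonded to O2, the amide oxygen, whose only partner in the reactant is C9. Read along the chain C3, C6, C9, O2: three bonds run between its ends, and those ends are the two atoms that have to join. No atom carries a formal charge on either side, and the product is an isomer of the reactant. C3-O2 forms and C6-C3 breaks, so the formyl group leaves C6 and ends on O2. C6-C9 rises to a double bond and C9-O2 drops to a single bond. At the saddle point the reacting atoms C3, C6, C9 and O2 form a ring of four atoms. The product is an enol formate: C9 is now an alkene carbon bearing the amino group and the formate oxygen O2, and C6 is its alkene partner, bearing the methyl group and one hydrogen.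

Measured from the minimum at the reactant end of the path, the two barriers share one level, B3LYP-D3(BJ)/def2-SVP, which also gave geometries and harmonic frequencies; the gas counts as ideal, 1 atm, 298.15 K; in this class one molecule passes through the saddle point. Zero-point energy, thermal enthalpy and entropy all change on the way up; the first two changes, and minus the temperature times the third, make the electronic barrier a free energy of activation. In electronic energy the barrier is 51.6 kcal/mol, in free energy 50.8 kcal/mol: this step's correction comes to -0.8 kcal/mol. Among 244 steps of this class the correction runs from -3.2 kcal/mol to -0.4 kcal/mol in four cases of five, with -1.8 kcal/mol as its median; the step told here lies inside that range. On a further step of the class take 1.8 kcal/mol off the electronic barrier and keep a margin of 1.4 kcal/mol: that held in at least four of five counted steps. The rule's answer for this step is 49.8 kcal/mol, the calculated barrier 50.8 kcal/mol; they part by 1.0 kcal/mol: inside the margin.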